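Take this reaction as drawn: `CO[C@@H:9]1[CH:4]=[CH:6][S:1]1>>CO/[CH:9]=[CH:4]/[CH:6]=[S:1]`. What sits on the reacting atoms? C9 carries the methoxy group through its oxygen, plus one hydrogen, and it is the stereocentre of the reactant; C4 and C6 carry one hydrogen each, and S1 carries no substituent. As drawn, from left to right, this step is a four-electron ring opening of a 2H-thiete. Now read the reactant with me: you have a four-membered ring of S1, C6, C4 and C9, with a double bond between C4 and C6 and with sulfur joined to both C6 and C9. Which bond is lost? S1-C9 breaks, and the ring opens. What do you get? An open chain: C4-C9 rises to a double bond, C6-C4 drops to a single bond, and S1-C6 rises to a double bond, with S1 as the terminal atom. The new C4-C9 double bond is drawn trans, with the methoxy group and C6 on opposite sides. Barriers from the reactant at its lowest located minimum, in electronic energy, in the gas phase, on geometries optimised at B3LYP-D3(BJ)/def2-SVP. 8.4 kcal/mol at B3LYP-D3(BJ)/def2-SVP, 13.5 kcal/mol at ωB97M-V/def2-TZVP: this step's barrier moves by +5.1 kcal/mol between the two. For that change the class's median is +6.3 kcal/mol over 106 steps computed alike; eight of ten lie between +5.5 kcal/mol and +7.8 kcal/mol; this step lies under the lower end of that span. The barrier at ωB97M-V/def2-TZVP of a next step computed alike is estimated by its barrier at B3LYP-D3(BJ)/def2-SVP with the class's median added, give or take 1.5 kcal/mol: eight of ten or more of the counted steps lay inside. Left as it stands, this step's 8.4 kcal/mol at B3LYP-D3(BJ)/def2-SVP lies 5.1 kcal/mol from its barrier at ωB97M-V/def2-TZVP; the median puts the sum at 14.7 kcal/mol, a distance of 1.2 kcal/mol: within the allowance; the allowance is the longer of the span's two sides from the median, so a step beyond the end nearer the median can still lie within the allowance. This step is itself among the 106 steps counted.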